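`CO[C:4](=[S:9])[O:2][c:7]1ccc(Br)cc1`

The question is how high the barrier of the step below is, given that one saddle point can be quoted as several numbers.

The ring carbon C7 carries O2 and belongs to a benzene ring with a bromine on the carbon opposite it. O2 in turn sits on C4, which also bears a methoxy group and the sulfur S9 through a double bond. The reaction as drawn is `CO[C:4](=[S:9])[O:2][c:7]1ccc(Br)cc1>>CO[C:4]([S:9][c:7]1ccc(Br)cc1)=[O:2]`. C7-S9 forms and C7-O2 breaks. In the drawing, C4-S9 drops to a single bond and O2-C4 rises to a double bond. The methoxy group and the bromine stay where they are.

The step drawn here, read from left to right, is a 1,3 shift of an aryl group from oxygen to sulfur in O-aryl thiono compounds.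

Three things are open. How high is the saddle point above the reactant? Does that height move from one kind of energy to the next? From which minimum is it counted?

For what comes now, unless the sentence names something else, read every energy as electronic energy at ωB97M-V/def2-TZVP on geometries from B3LYP-D3(BJ)/def2-SVP in the gas phase and every barrier as measured from the reactant at its lowest located minimum. The calculation gives the step a barrier that comes to 45.3 kcal/mol above the reactant at its lowest located minimum, in electronic energy at ωB97M-V/def2-TZVP//B3LYP-D3(BJ)/def2-SVP in the gas phase. One rung on stands a barrier that comes to 43.6 kcal/mol above the reactant at its lowest located minimum, in electronic energy with zero-point energy at ωB97M-V/def2-TZVP//B3LYP-D3(BJ)/def2-SVP in the gas phase. The next rung is a barrier that comes to 43.5 kcal/mol above the reactant at its lowest located minimum, in enthalpy at ωB97M-V/def2-TZVP//B3LYP-D3(BJ)/def2-SVP in the gas phase. Then comes a barrier that comes to 44.8 kcal/mol above the reactant at its lowest located minimum, in free energy (harmonic, 1 atm) at ωB97M-V/def2-TZVP//B3LYP-D3(BJ)/def2-SVP in the gas phase.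

The treatment of low modes after Grimme gives each vibration an entropy between that of a harmonic oscillator and that of a free rotor, the softer the vibration the closer to the rotor, while zero-point energy and enthalpy stay harmonic. With this treatment the step has a barrier that comes to 43.9 kcal/mol above the reactant at its lowest located minimum, in free energy (low modes after Grimme, 1 atm) at ωB97M-V/def2-TZVP//B3LYP-D3(BJ)/def2-SVP in the gas phase.

The standard state is the last thing to change. The harmonic treatment then gives a barrier that comes to 44.8 kcal/mol above the reactant at its lowest located minimum, in free energy (harmonic, 1 M) at ωB97M-V/def2-TZVP//B3LYP-D3(BJ)/def2-SVP in the gas phase. The treatment after Grimme gives a barrier that comes to 43.9 kcal/mol above the reactant at its lowest located minimum, in free energy (low modes after Grimme, 1 M) at ωB97M-V/def2-TZVP//B3LYP-D3(BJ)/def2-SVP in the gas phase.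

Now the starting point. Every figure so far counts from the reactant at its lowest located minimum, and a single molecule reacts here, so there are no two partners to separate. The minimum at the reactant end of the path is a starting point of its own, and from it the step has a barrier that comes to 41.3 kcal/mol above the minimum at the reactant end of the path, in electronic energy at ωB97M-V/def2-TZVP//B3LYP-D3(BJ)/def2-SVP in the gas phase.

Where does the step lead? The step has a reaction energy that comes to -17.0 kcal/mol between the minima at the two ends of the path, in electronic energy at B3LYP-D3(BJ)/def2-SVP in the gas phase. It also has a reaction energy that comes to -18.9 kcal/mol between the minima at the two ends of the path, in electronic energy at ωB97M-V/def2-TZVP//B3LYP-D3(BJ)/def2-SVP in the gas phase.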